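In `CC(=O)[C:6]#[N+:7][O-:8].CC[C:2]#[C:9]C(=O)OC>>CC[c:2]1[o:8][n:7][c:6](C(C)=O)[c:9]1C(=O)OC`, the bonds to be made are C6-C9 and O8-C2. The step drawn here, read from left to right, is a 1,3-dipolar cycloaddition of a nitrile oxide to an alkyne.

What does each molecule bring to those bonds? The nitrile oxide `CC(=O)[C:6]#[N+:7][O-:8]` brings a chain of three reacting atoms, C6, N7 and O8. C6 is triple-bonded to N7, which carries the formal positive charge, and O8, singly bonded to N7, carries the formal negative charge. Beyond that chain, C6 bears an acetyl group, attached through its carbonyl carbon. The alkyne `CC[C:2]#[C:9]C(=O)OC` brings C2 and C9, joined by a triple bond. C2 bears an ethyl group, and C9 bears a methyl ester group, attached through its carbonyl carbon. Neither alkyne carbon bears a hydrogen.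

Which end meets which? As drawn, C6, the acetyl-bearing carbon, joins C9, the ester-bearing carbon, while O8 joins C2, the ethyl-bearing carbon. At the saddle point the reacting atoms C6, N7, O8, C2 and C9 form a ring of five atoms.

What has to be broken? No bond is lost outright. C6-N7 drops from a triple to a double bond, and C9-C2 does the same. N7-O8 is drawn as a single bond on both sides, and the formal charges on N7 and O8 are absent from the product.

What is new in the product? `CC[c:2]1[o:8][n:7][c:6](C(C)=O)[c:9]1C(=O)OC` has a new ring of five atoms, an isoxazole. Its ethyl group stands on C2 next to the ring oxygen O8, its acetyl group stands on C6 next to the ring nitrogen N7, and its ester group stands on C9 between them.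

The geometries come from B3LYP-D3(BJ)/def2-SVP; the barriers, electronic energies in the gas phase, count from the separated molecules. +3.0 kcal/mol: by so much this step's barrier moves from B3LYP-D3(BJ)/def2-SVP, 6.0 kcal/mol, to B3LYP-D3(BJ)/def2-TZVP, 9.0 kcal/mol. In its class, 111 steps computed alike, the same change comes to +2.8 kcal/mol in the median and to between +2.2 kcal/mol and +3.8 kcal/mol in eight of ten: this step lies inside that span. What to allow for on a next step of this class computed alike: 1.0 kcal/mol around the barrier at B3LYP-D3(BJ)/def2-SVP with the class's median added, as in eight of ten or more of these steps. For this step too the sum came within the allowance: 8.8 kcal/mol, 0.2 kcal/mol from its barrier at B3LYP-D3(BJ)/def2-TZVP; without the median added the miss is 3.0 kcal/mol; this step is one of the 111 steps counted.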